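`CN1CCC(CCC[C@H]2Cc3ccccc3[C:7]2=[O:1])CC1.[MnH:8]<-1<-2(<-[P:2](C(C)C)(C(C)C)CC[NH:6]2CC[P:3]1(C(C)C)C(C)C)(<-[C-]#[O+])<-[C-]#[O+]`

Next to the metal come the groups around Mn8, and this drawing holds them all: `CN1CCC(CCC[C@H]2Cc3ccccc3[C:7]2=[O:1])CC1.[MnH:8]<-1<-2(<-[P:2](C(C)C)(C(C)C)CC[NH:6]2CC[P:3]1(C(C)C)C(C)C)(<-[C-]#[O+])<-[C-]#[O+]>>CN1CCC(CCC[C@H]2Cc3ccccc3[C@H:7]2[O-:1])CC1.[Mn+:8]<-1<-2(<-[C-]#[O+])(<-[C-]#[O+])<-[P:2](CC[NH:6]1CC[P:3]2(C(C)C)C(C)C)(C(C)C)C(C)C`. The ligands of Mn8 at the start include two carbon monoxide ligands and an amine pincer with two diisopropylphosphino arms. The neural network potential OrbMol v2 supplied both geometries and energies. An arrow in the drawing is a bond whose two electrons come from the ligand. Reading on, H8 sits on Mn8 as a hydride, and H6 sits on the pincer nitrogen N6, which is bonded to Mn8. The partner is a ketone: C7-O1 belongs to a five-membered ring fused to a benzene ring, and a chain on the neighbouring ring carbon ends in a methylpiperidine ring. At the start the two drawn molecules form one complex. The step is the shift of a hydride from a pincer complex of manganese to a carbonyl group, as far as the ion pair. As drawn, C7-H8 forms while Mn8-H8 breaks. This is one step of the cycle, from a complex treated as formed.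

The end of the drawing has a manganese cation and an alkoxide anion, with C7 carrying O1, the former H8 and its ring carbons. Several things stay open here. How far has H8 gone from Mn8 toward C7 at the saddle? Does O1 come near H6 on the way? How long are the pincer's bonds to Mn8 at that point? Does H8 lose all contact with Mn8 at the end? And what does the climb cost, in both directions?

Now the shape, point by point. No bond lengths are given for the start and the end, as too few were checked. At the top of the barrier C7-H8 reads 1.58 Å, and at the top of the barrier Mn8-H8 reads 1.75 Å. At the top of the barrier the angle Mn8-H8-C7 comes to 149°. O1-C7 is 1.25 Å at the top of the barrier. At the top of the barrier O1···H6 reads 1.84 Å, and at the top of the barrier N6-H6 measures 1.03 Å. Mn8-N6 is 2.16 Å at the top of the barrier. Mn8-P3 is 2.29 Å at the top of the barrier, and at the top of the barrier Mn8-P2 comes to 2.31 Å. At the end H6 is still on N6 and holds O1, and the two ions lie together as a pair. At the end H8 still bridges to Mn8, though the drawing shows no bond.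

Now the energies. OrbMol v2 imitates ωB97M-V/def2-TZVPD, and a small network trained at that level on similar steps corrected the electronic energies. The complex was treated as a singlet throughout. Energies are gas-phase electronic energy, counted from the starting form. The step takes a climb of 10.6 kcal/mol to the saddle point. A single arrangement and conformer of the partners was followed, and a lower one is not ruled out. The end lies 7.7 kcal/mol above the start. That leaves a barrier of 2.9 kcal/mol for the way back. One barrier of the step, forward or back, is near the error of the method. Zero-point energy is not part of the electronic energies, and a hydrogen moves in this step.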